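`Cl[B:5](Cl)[C@@H:2]1[CH:4]=[CH:3][CH:8]=[CH:9]1`

The dichloroboryl group sits on C2, the one saturated carbon of a five-membered ring, and C2 also carries a hydrogen. The ring neighbours of C2 are C4 and C9. C4 is double-bonded to C3, C9 is double-bonded to C8, and a single bond joins C3 to C8. The reaction as drawn is `Cl[B:5](Cl)[C@@H:2]1[CH:4]=[CH:3][CH:8]=[CH:9]1>>Cl[B:5](Cl)[C@H:4]1[CH:2]=[CH:9][CH:8]=[CH:3]1`. Across the arrow, B5-C2 breaks and B5-C4 forms, C2-C9 and C3-C8 rise to double bonds, and C4-C3 and C8-C9 drop to single bonds.

As drawn, from left to right, this step is a [1,5]-sigmatropic shift of a boryl group around a cyclopentadiene ring. The molecules on the two sides of this step are the same, though atoms have changed places: the step is degenerate.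

The forecaster reasoned that the inverted descriptor at the ring carbon could make the product at most the mirror image of the reactant, mistakenly treating that carbon as a stereocentre (the molecule is achiral, and only the atom labels create the mark), and it concluded that the reaction energy should be zero. The barrier was expected to hinge on the migrating group. The forecaster reasoned that a hydrogen would bridge two carbons through one spherical orbital alone. The forecaster pictured boron bonded to C2 and C4 at once at the saddle point. Its empty p orbital should overlap the allyl-like pi system of the ring, and that three-centre contact should stabilise the migrating arrangement. The forecaster thought that the chlorine atoms would donate some density to the empty orbital and raise the barrier slightly. The forecaster concluded that the barrier should stay clearly below that of the hydrogen shift.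

For the numbers that follow, energies are given in electronic energy at ωB97M-V/def2-TZVP//B3LYP-D3(BJ)/def2-SVP in the gas phase, unless something else is named, and a barrier is counted from the reactant at its lowest located minimum. The calculation finds a 6.7 kcal/mol barrier in electronic energy above the reactant at its lowest located minimum at ωB97M-V/def2-TZVP//B3LYP-D3(BJ)/def2-SVP in the gas phase. The blind forecast of 7.0 kcal/mol for the barrier in electronic energy above the reactant at its lowest located minimum at ωB97M-V/def2-TZVP//B3LYP-D3(BJ)/def2-SVP in the gas phase was 0.3 kcal/mol too high, which counts as a hit.

The minimum at the reactant end of the path offers a starting point of its own, and the count from there gives a 6.7 kcal/mol barrier in electronic energy above the minimum at the reactant end of the path at ωB97M-V/def2-TZVP//B3LYP-D3(BJ)/def2-SVP in the gas phase.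

Turning to the level of theory, with the saddle point and the minima on both sides kept as optimised at B3LYP-D3(BJ)/def2-SVP, the barrier in electronic energy above the reactant at its lowest located minimum in the gas phase comes to 6.5 kcal/mol at B3LYP-D3(BJ)/def2-SVP, 7.6 kcal/mol at B3LYP-D3(BJ)/def2-TZVP, 6.2 kcal/mol at ωB97X-D/def2-SVP, 7.2 kcal/mol at ωB97X-D/def2-TZVP and 6.7 kcal/mol at ωB97M-V/def2-TZVP. Taken one at a time, set against B3LYP-D3(BJ)/def2-SVP, B3LYP-D3(BJ)/def2-TZVP//B3LYP-D3(BJ)/def2-SVP raises the barrier, counted from the reactant at its lowest located minimum, by 1.1 kcal/mol, both in electronic energy in the gas phase. Next in the series, set against B3LYP-D3(BJ)/def2-SVP, ωB97X-D/def2-SVP//B3LYP-D3(BJ)/def2-SVP moves the barrier, counted from the reactant at its lowest located minimum, by 0.3 kcal/mol, which counts as about the same, both in electronic energy in the gas phase. For the last of the three, set against B3LYP-D3(BJ)/def2-SVP, ωB97X-D/def2-TZVP//B3LYP-D3(BJ)/def2-SVP moves the barrier, counted from the reactant at its lowest located minimum, by 0.7 kcal/mol, which counts as about the same, both in electronic energy in the gas phase.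

The path ends at a 0.0 kcal/mol reaction energy in electronic energy between the minima at the two ends of the path at ωB97M-V/def2-TZVP//B3LYP-D3(BJ)/def2-SVP in the gas phase. The geometry's own level has a 0.0 kcal/mol reaction energy in electronic energy between the minima at the two ends of the path at B3LYP-D3(BJ)/def2-SVP in the gas phase. The separate molecules show a 0.0 kcal/mol reaction energy in electronic energy between the separate, relaxed molecules of the two sides at ωB97M-V/def2-TZVP//B3LYP-D3(BJ)/def2-SVP in the gas phase. The blind forecast of 0.0 kcal/mol for the reaction energy in electronic energy between the separate, relaxed molecules of the two sides at ωB97M-V/def2-TZVP//B3LYP-D3(BJ)/def2-SVP in the gas phase was exactly right, which counts as a hit.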